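`CC[C:1]#[CH:8].C[BH:6]C`

Notes to self. Look at the groups first. C1 carries the ethyl group and C8 carries one hydrogen, which puts C8 at the open end of the alkyne. B6 carries two methyl groups and H6, three bonds in all. The step as drawn runs `CC[C:1]#[CH:8].C[BH:6]C>>CC/[CH:1]=[CH:8]/[B:6](C)C`.

The step drawn here, read from left to right, is a hydroboration of an alkyne by a free monomeric borane, boron and hydrogen adding to one side over four centres.

Reading the two sides against each other: C8-B6 forms, C1-H6 forms and B6-H6 breaks. H6 leaves B6 for C1. C8-C1 is drawn triple on the left and double on the right. The ethyl group stays on C1, the methyl groups stay on B6 and the one hydrogen stays on C8. On the right, B6 again has three bonds, to C8 and the two methyl carbons, and C1 has the ethyl group, the former H6 and its double bond to C8. The former H6 on C1 and B6 on C8 stand on the same side of C8-C1. These four atoms, C8, C1, B6 and H6, are the ones to follow.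

For the numbers that come: barriers are counted from the complex of the two partners; unless something else is named they are given in electronic energy, in the gas phase, at B3LYP-D3(BJ)/def2-SVP. Also, by bond order is meant the Wiberg bond order in the IAO basis.

Begin with C8, B6 and H6 on the way up. 25% into the stretch of the path in which the bonds change, the electronic energy at B3LYP-D3(BJ)/def2-SVP in the gas phase stands at 4.0 kcal/mol above the complex of the two partners; C8-B6 is 1.86 Å long (bond order 0.45), C1-H6 is 2.07 Å long (0.05), B6-H6 is 1.23 Å long (0.86).

Where does the transition state lie? The transition state comes at 34% of the stretch of the path in which the bonds change. Judged by how far the bond changes have come at the transition state, 28% on average (under 40% early, over 60% late), the transition state is early; the per cent of the stretch says where it lies on the way, which is another measure.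

How high is the barrier? For this step the calculation finds a 4.7 kcal/mol barrier in electronic energy above the complex of the two partners at B3LYP-D3(BJ)/def2-SVP in the gas phase. Beside it stands a 5.5 kcal/mol barrier in electronic energy above the complex of the two partners at ωB97M-V/def2-TZVP//B3LYP-D3(BJ)/def2-SVP in the gas phase.

Which of the two new bonds has come further at the transition state? C8-B6 is further along than C1-H6 at the transition state.

And how does C8-B6 stand against B6-H6 there? At the transition state, C8-B6 is further along than B6-H6.

Do C8-B6 and C1-H6 change together or one after the other? Along the path C1-H6 lags behind C8-B6. On the progress of each, C8-B6 reaches half of its change at 33% of the stretch of the path in which the bonds change, and C1-H6 reaches half of its change at 49% of that stretch. B6-H6 reaches half of its change at 47% of that stretch. Along the path the bonds change in one stage.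

Now turn to C1, H6 and B6. 76% into the stretch of the path in which the bonds change, the electronic energy at B3LYP-D3(BJ)/def2-SVP in the gas phase stands at 20.7 kcal/mol below the complex of the two partners; C8-B6 is 1.58 Å long (bond order 0.94), C1-H6 is 1.13 Å long (0.81), B6-H6 is 1.80 Å long (0.11).

The point at 76% of that stretch is not the path's end: its energy stands 27.9 kcal/mol above the minimum at the product end of the path. Over the step as drawn, the calculation gives a reaction energy in electronic energy between the minima at the two ends of the path at B3LYP-D3(BJ)/def2-SVP in the gas phase that comes to -48.6 kcal/mol.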